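A student asks: in `C#C[CH2:4][NH:1][CH:8]=O>>[H]/[N:1]=[CH:4]/C#C.O=[CH2:8]`, what happens to each bond, and how high is the climb?

That is a good question, and we can get quite far from the drawing alone, so let us start there. N1 carries one hydrogen and sits between two carbons. On one side is C8, the carbon of a formyl group, with one hydrogen and a double bond to oxygen. On the other side is C4, which carries two hydrogens, H4 among them, and an ethynyl group.

Now compare the two sides of the arrow. The left side is one molecule and the right side is two. One of them is the imine `[H]/[N:1]=[CH:4]/C#C`, which still has the triple bond. The other is formaldehyde, `[CH2:8]=O`. C4 keeps just one of its hydrogens, C8 ends up with two, and N1 keeps its own. Reading off those changes, H4 has moved from C4 to C8. One bond forms, C8-H4. Two bonds break, C4-H4 and C8-N1. N1-C4 rises to a double bond. At the transition state, the reacting atoms H4, C4, N1 and C8 form a ring of four atoms.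

Before we look at any numbers, consider what one would expect from these structures alone. The forecaster reasoned that a transfer across four centres would be poorly aligned. It argued that N1 would have to give up the coupling of its lone pair to the carbonyl on the way to becoming an imine nitrogen. The forecaster thought that the triple bond could offer some help by conjugating with the new double bond. The forecaster concluded that this help would take only a modest amount off the barrier.

Next comes the sequence. The forecaster reasoned that H4 would have to be largely transferred before C8 could let go of N1. The formyl carbon would then be a tetrahedral centre with a weakening bond to nitrogen. It expected the loss of C4-H4 to run with the formation of C8-H4, and it expected the C8-N1 cleavage to trail. The forecaster argued that the step would lose amide stabilisation and give two fragments, so the transition state should resemble the products and come late. Hydrogen transfer ahead of bond scission on one saddle point should give a path in two distinguishable stages.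

Now let us walk along the path itself, and for that we need a common yardstick: energies are given in electronic energy at B3LYP-D3(BJ)/def2-SVP in the gas phase, unless something else is named, and a barrier is counted from the minimum at the reactant end of the path. There is one more convention to fix: by bond order is meant the Wiberg bond order in the IAO basis, by charge the IAO charge. As you go, keep your eye on three bonds: C8-H4, C4-H4 and C8-N1. Here they are partway through the stretch in which they change: at 50% of the stretch of the path in which the bonds change the electronic energy at B3LYP-D3(BJ)/def2-SVP in the gas phase is 85.0 kcal/mol above the minimum at the reactant end of the path, with C8-H4 at 1.44 Å (bond order 0.37), C4-H4 at 1.56 Å (0.43), C8-N1 at 1.58 Å (0.80).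

Where does the transition state lie? The transition state comes at 57% of the stretch of the path in which the bonds change. The blind forecast that the transition state would be late holds: judged by how far the bond changes have come, the transition state is late. How do the bonds compare at that point? At the transition state, C8-H4 is further along than C8-N1, and at the transition state, C4-H4 is further along than C8-N1.

How high is that summit? The calculation gives a barrier of 89.2 kcal/mol in electronic energy above the minimum at the reactant end of the path at B3LYP-D3(BJ)/def2-SVP in the gas phase. Beside it stands a barrier of 92.7 kcal/mol in electronic energy above the minimum at the reactant end of the path at ωB97M-V/def2-TZVP//B3LYP-D3(BJ)/def2-SVP in the gas phase. The blind forecast of 70.0 kcal/mol for the barrier in electronic energy above the minimum at the reactant end of the path at B3LYP-D3(BJ)/def2-SVP in the gas phase lies 19.2 kcal/mol under the calculated value.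

Do the bonds change together or one after the other? Along the path C4-H4 and C8-H4 change together. Concerning the sequence of the remaining bond changes, the blind forecast that C8-H4 would change before C8-N1 along the path has the numbers leaning in its favour: they put C8-H4 ahead, though not by enough on every measure for a firm call. The forecast that the path would run in two stages does not hold: along the path the bonds change in one stage.

Beyond the summit, look once more at the same three bonds. The next point to read is this one: at 76% of the stretch of the path in which the bonds change the electronic energy at B3LYP-D3(BJ)/def2-SVP in the gas phase is 77.4 kcal/mol above the minimum at the reactant end of the path, with C8-H4 at 1.14 Å (bond order 0.85), C4-H4 at 2.05 Å (0.03), C8-N1 at 1.78 Å (0.43). The point at 76% of that stretch is not the path's end: its energy stands 37.3 kcal/mol above the minimum at the product end of the path. For the whole step there is a reaction energy of 40.1 kcal/mol in electronic energy between the minima at the two ends of the path at B3LYP-D3(BJ)/def2-SVP in the gas phase.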